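`CC[C:1]#[N+:5][O-:8].FC(F)(F)[C:4]#[CH:7]>>CC[c:1]1[n:5][o:8][c:4](C(F)(F)F)[cH:7]1`

`CC[C:1]#[N+:5][O-:8].CO[C:4]#[CH:7]>>CC[c:1]1[n:5][o:8][c:4](OC)[cH:7]1`

Taken from left to right as drawn, each of the two reactions is a 1,3-dipolar cycloaddition of a nitrile oxide to an alkyne.

One group separates the two reactions: the trifluoromethyl member carries a trifluoromethyl group on C4 where the methoxy member carries a methoxy group, bound to C4 through its oxygen atom. On the left-hand side of each reaction stand two molecules. One is the same nitrile oxide in both members: an ethyl group on C1, a triple bond C1-N5, a formal positive charge on N5 and a formal negative charge on O8. The other is a terminal alkyne, with the triple bond C7-C4, a hydrogen atom on C7 and the varied group on C4. On the right-hand side stands one molecule, a five-membered ring in the sequence C1, N5, O8, C4, C7. Two bonds are present there that the left-hand side lacks: C1-C7 forms, and O8-C4 forms, which closes the ring. The triple bonds C1-N5 and C7-C4 are gone, each atom pair now joined by a ring bond, and so are the formal charges on N5 and O8. In both members the varied group sits directly on C4, an atom whose bonds change: on the left-hand side C4 belongs to the alkyne, and on the right-hand side it is the ring atom bonded to O8 and C7.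

Only the medium changes; the reaction energies stay electronic and at B3LYP-D3(BJ)/def2-SVP; reaction energies are ranked with their signs, the more negative being the lower, and not ranked at 1.0 kcal/mol or less apart; one definition serves both members: right-hand side less left-hand side, taken between the separate, relaxed molecules of the two sides; the structures of reactants and products were optimised once, in the gas phase, and both media use them.

The reaction energies in the gas phase are -83.6 kcal/mol (the trifluoromethyl member) and -90.6 kcal/mol (the methoxy member), so that the methoxy member lies 7.0 kcal/mol lower.

In a conductor-like polarizable continuum model of acetonitrile, -80.8 kcal/mol is computed as the reaction energy of the trifluoromethyl member, -87.5 kcal/mol as that of the methoxy member; the two differ by 6.7 kcal/mol, with the methoxy member the lower.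

The difference, the methoxy member's reaction energy less the trifluoromethyl member's, is what a formal exchange would cost or give: the methoxy member's reaction forwards together with the trifluoromethyl member's backwards.

Putting the conductor-like model of acetonitrile in place of the gas phase shifts the trifluoromethyl member's reaction energy by +2.8 kcal/mol and the methoxy member's by +3.1 kcal/mol; the difference between the two changes by 0.3 kcal/mol, from -7.0 kcal/mol to -6.7 kcal/mol.

For 245 counted pairs from 172 reactions of the class, one reaction energy shifts by 2.1 kcal/mol and a pair's difference by 0.4 kcal/mol (median sizes); in eight pairs out of ten the difference changes by 0.9 kcal/mol at most; a lower member is named in the gas phase in 156 pairs; in the conductor-like model of acetonitrile that member stays lower in 139, gives way in none, and the call is too close in 17; the pairs counted for the class include this pair.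

In the case of one more pair from this class, the difference in the gas phase is kept as the estimate in the conductor-like model of acetonitrile, with 0.9 kcal/mol either way covering eight cases out of ten; the ranking is kept in 139 of 156 ranked pairs; one reaction energy alone shifts by 2.1 kcal/mol in the median, at least double the 0.4 kcal/mol of a difference; agreement between the two settings is counted; the accuracy of the continuum model is a separate matter.

The rule, applied to this pair, misses by 0.3 kcal/mol, within the 0.9 kcal/mol allowed; and the methoxy member keeps the lower reaction energy from the gas phase to the conductor-like model of acetonitrile.

How often such an estimate holds was counted on some computed cases of the class; for further cases it may hold less often.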